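On seeing the two structures, the forecaster pictured the lone pair of the ammonia nitrogen reaching for the nitroso nitrogen. It reasoned that one hydrogen would pass to the nitroso oxygen in the same motion.

What do the drawn structures say by themselves? The reaction is `CC[C:3](=O)[N:4]=[O:7].[NH3:9]>>CC[C:3](=O)[N:4]([OH:7])[NH2:9]`. N4-N9 forms, O7-H9 forms, and N9-H9 breaks. The atoms N4, O7, H9 and N9 make up a four-membered ring at the saddle point, and C3 stands outside that ring. For the names used below, partner A is `[NH3:9]`, which bears H9 and N9, and partner B is `CC[C:3](=O)[N:4]=[O:7]`, which bears C3, N4 and O7.

How high would the barrier be? The forecaster argued that the acyl group next to N4 should make that nitrogen a good place for attack, so that the approach of N9 would cost little. It thought that the handing over of the hydrogen inside a small ring would be the costly part, since the oxygen would sit at a poor angle and ammonia should give up a hydrogen unwillingly. The forecaster concluded that the barrier would be of the size usual for additions of this kind.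

How long would the new bonds be at the saddle point? The forecaster expected the nitrogen-nitrogen bond to be substantially made yet still stretched beyond its final length, because the nitroso nitrogen should draw the ammonia in soon. The oxygen-hydrogen bond was expected to be only partly made. The forecaster judged that the saddle point would be central in character.

Now the geometry. The optimised saddle point has an N4-N9 distance of 1.50 Å at the transition state, which may be set beside an N4-N9 distance of 1.36 Å at the product end of the path. The blind forecast of 1.65 Å for N4-N9 at the transition state was 0.15 Å too long, which counts as a hit.

Where does the hydrogen stand? The same structure shows an O7-H9 distance of 1.55 Å and an N9-H9 distance of 1.13 Å. On the contact to oxygen, the forecast of 1.30 Å for O7-H9 was 0.25 Å too short.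

How far have the bonds come? A convention is needed here: charges are IAO charges and bond orders are Wiberg bond orders in the IAO basis, at B3LYP-D3(BJ)/def2-SVP. By that measure N4-N9 stands at 83% of its change in bond order at the transition state, while O7-H9 stands at 30% of its change in bond order. For the bond that breaks, N9-H9 stands at 32% of its change in bond order. On average the three forming and breaking bonds stand at 48% of their change in bond order. As to the character of the saddle point, the blind forecast that the transition state would be central holds: this is a central transition state.

How much charge has moved? In the calculation partner A has given up 0.57 e of charge at the transition state. On the oxygen there is -0.21 e on O7 at the reactant end of the path and then -0.59 e on O7 at the transition state.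

What remains is the height of the barrier. A word on the energies: unless something else is named, an energy here is an electronic energy at M06-2X/def2-TZVP on geometries from B3LYP-D3(BJ)/def2-SVP in the gas phase, and a barrier is counted from the complex of the two partners. The step ends with a reaction energy in electronic energy between the minima at the two ends of the path at M06-2X/def2-TZVP//B3LYP-D3(BJ)/def2-SVP in the gas phase that comes to -13.3 kcal/mol. The climb to the saddle point comes out as a barrier in electronic energy above the complex of the two partners at M06-2X/def2-TZVP//B3LYP-D3(BJ)/def2-SVP in the gas phase that comes to 41.0 kcal/mol. The blind forecast of 28.0 kcal/mol for the barrier in electronic energy above the complex of the two partners at M06-2X/def2-TZVP//B3LYP-D3(BJ)/def2-SVP in the gas phase was 13.0 kcal/mol too low.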